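I start with the drawing. The ethoxy member runs as `CCO/[CH:6]=[CH:2]/[CH2:7][B:8](Cl)Cl>>CCO[C@@H:6]([CH:2]=[CH2:7])[B:8](Cl)Cl`. B8 carries two chlorines and sits on C7. C7 is joined to C2, and C2 is double-bonded to C6. The cyanomethyl member is drawn as `N#CC/[CH:6]=[CH:2]/[CH2:7][B:8](Cl)Cl`. One group differs, and it stands on C6. In the ethoxy member an oxygen is bonded directly to C6. In the cyanomethyl member a methylene stands on C6, and the cyano group hangs from that methylene. Now I note what has to change. B8-C6 forms and B8-C7 breaks. C2-C6 drops to a single bond and C7-C2 rises to a double bond. The varied group sits on an atom that gains a bond.

What would a forecaster make of this from the structures alone? The forecaster reasoned that the cyano group should act only through the bonds and draw density out of the pi system. It expected that to weaken the donation toward boron. The forecaster reasoned that the oxygen lone pair would make the alkene a much better donor. It expected the conjugated reactant to gain stabilization too, but it judged that the transition state would gain more. The forecaster expected the ethoxy member to have the lower barrier, and it guessed a definite gap between the two.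

Unless something else is named, barriers are counted from the reactant at its lowest located minimum and given in electronic energy, in the gas phase, at ωB97M-V/def2-TZVP//B3LYP-D3(BJ)/def2-SVP. The blind forecast that the ethoxy member would have the lower barrier does not hold: the barrier in electronic energy above the reactant at its lowest located minimum at ωB97M-V/def2-TZVP//B3LYP-D3(BJ)/def2-SVP in the gas phase for the cyanomethyl member, 22.5 kcal/mol, is lower than that for the ethoxy member, 27.0 kcal/mol. On the size of the gap, the blind forecast of 4.0 kcal/mol for the gap by which the ethoxy member would lie below the other, both barriers taken in electronic energy above the reactant at its lowest located minimum at ωB97M-V/def2-TZVP//B3LYP-D3(BJ)/def2-SVP in the gas phase, came out 8.5 kcal/mol too large. In the calculation, the barrier in electronic energy above the reactant at its lowest located minimum at ωB97M-V/def2-TZVP//B3LYP-D3(BJ)/def2-SVP in the gas phase of the ethoxy member lies 4.5 kcal/mol above that of the cyanomethyl member.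

I turn to the transition states. The charges are IAO charges and the bond orders are of Wiberg's kind, in the IAO basis, at B3LYP-D3(BJ)/def2-SVP. The group stands on C6. The bond to ask about now is B8-C6. The share of its change in bond order that B8-C6 has made at the transition state of the cyanomethyl member, 62%, is smaller than that at the transition state of the ethoxy member, 70%. Then I take B8-C7, the bond that breaks. The share of its change in bond order that B8-C7 has made at the transition state of the ethoxy member, 52%, is larger than that at the transition state of the cyanomethyl member, 40%. Within each member I compare the two bonds. B8-C6 is further along than B8-C7 at the transition state of the ethoxy member, and B8-C6 is further along than B8-C7 at the transition state of the cyanomethyl member. Where does each transition state sit on the path? The transition state of the ethoxy member is late, and the transition state of the cyanomethyl member is central.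

Now the atoms. Boron is the one that moves. The charge on B8 at the transition state of the cyanomethyl member, 0.13 e, and that at the transition state of the ethoxy member, 0.11 e, are about the same. I look at C6 next, the atom that carries the varied group. The charge on C6 at the transition state of the ethoxy member, 0.00 e, is more positive than that at the transition state of the cyanomethyl member, -0.17 e.

Then I go to the end of the step. The reaction energy in electronic energy between the reactant and the product, each at its lowest located minimum at ωB97M-V/def2-TZVP//B3LYP-D3(BJ)/def2-SVP in the gas phase for the cyanomethyl member, 2.2 kcal/mol, is lower than that for the ethoxy member, 9.4 kcal/mol.

One question remains for me. Does the barrier go with the share of its change that B8-C7 has made at the transition state?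

In this pair the lower barrier in electronic energy above the reactant at its lowest located minimum at ωB97M-V/def2-TZVP//B3LYP-D3(BJ)/def2-SVP in the gas phase goes with the smaller share of its change in bond order that B8-C7 has made at the transition state.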